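`C[C:7]#[N+:1][CH2-:9].C[C:3]1=[CH:6]C1`

Start, as always, with the bonds. C7-C6 forms and C9-C3 forms, and that is all the bond making you need to turn two molecules into one. Look at the partners. One is `C[C:7]#[N+:1][CH2-:9]`, a chain in which the methylene carbon C9 carries the formal negative charge, N1 the positive one, and C7 is drawn with a triple bond to N1. The other is `C[C:3]1=[CH:6]C1`, a three-membered ring whose double bond joins C3, which bears a methyl group, to C6, which bears a hydrogen. What does the product look like? It is `C[C:7]1=[N:1][CH2:9][C@:3]2(C)C[C@H:6]12`: C7, N1, C9, C3 and C6 now make up a five-membered ring, and it shares the C3-C6 edge with the three-membered ring that was there from the start. C6-C3 drops to a single bond along the way, and C7-N1 drops to a double bond.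

Now the questions you cannot settle by looking. How high is the barrier? How much energy does the reaction set free? And how far does each answer depend on the level at which you ask? The saddle point and the minima on both sides were optimised at B3LYP-D3(BJ)/def2-SVP; every other level is a single point on those structures.

A word on conventions: what follows is electronic energy at B3LYP-D3(BJ)/def2-SVP in the gas phase wherever nothing else is named, with each barrier counted from the separated molecules. At the geometry's own level you get a 1.6 kcal/mol barrier in electronic energy above the separated molecules at B3LYP-D3(BJ)/def2-SVP in the gas phase. For the whole step the same calculation returns a reaction energy of -95.6 kcal/mol in electronic energy between the separate, relaxed molecules of the two sides at B3LYP-D3(BJ)/def2-SVP in the gas phase.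

What happens when you keep the basis set and take the closest relative by name? You find a 7.7 kcal/mol barrier in electronic energy above the separated molecules at B3LYP/def2-SVP//B3LYP-D3(BJ)/def2-SVP in the gas phase. Set against the starting value, going from B3LYP-D3(BJ)/def2-SVP to B3LYP/def2-SVP//B3LYP-D3(BJ)/def2-SVP, in electronic energy in the gas phase, raises the barrier, counted from the separated molecules, by 6.1 kcal/mol. The product side comes with a reaction energy of -88.7 kcal/mol in electronic energy between the separate, relaxed molecules of the two sides at B3LYP/def2-SVP//B3LYP-D3(BJ)/def2-SVP in the gas phase.

Stay with that basis set for one more level. Here going from B3LYP-D3(BJ)/def2-SVP to ωB97X-D/def2-SVP//B3LYP-D3(BJ)/def2-SVP, in electronic energy in the gas phase, raises the barrier, counted from the separated molecules, by 1.8 kcal/mol.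

Next come two levels that share a name and differ in basis set. The first yields a 2.0 kcal/mol barrier in electronic energy above the separated molecules at M06-2X/6-31G(d)//B3LYP-D3(BJ)/def2-SVP in the gas phase. As for the shift, going from B3LYP-D3(BJ)/def2-SVP to M06-2X/6-31G(d)//B3LYP-D3(BJ)/def2-SVP, in electronic energy in the gas phase, moves the barrier, counted from the separated molecules, by 0.4 kcal/mol, which counts as about the same. The second yields a 4.3 kcal/mol barrier in electronic energy above the separated molecules at M06-2X/def2-TZVP//B3LYP-D3(BJ)/def2-SVP in the gas phase, and going from B3LYP-D3(BJ)/def2-SVP to M06-2X/def2-TZVP//B3LYP-D3(BJ)/def2-SVP, in electronic energy in the gas phase, raises the barrier, counted from the separated molecules, by 2.7 kcal/mol.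

One level is left, and it uses the basis set you have just met. For it, going from B3LYP-D3(BJ)/def2-SVP to ωB97M-V/def2-TZVP//B3LYP-D3(BJ)/def2-SVP, in electronic energy in the gas phase, raises the barrier, counted from the separated molecules, by 2.6 kcal/mol. And the reaction energy there? The single points at that level leave you with a reaction energy of -102.6 kcal/mol in electronic energy between the separate, relaxed molecules of the two sides at ωB97M-V/def2-TZVP//B3LYP-D3(BJ)/def2-SVP in the gas phase.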